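Two bonds have to break and three have to change order in `C[C@@H:3]1[C:7](Cl)=[CH:4][CH2:8][S:9]1(=O)=O>>C/[CH:3]=[C:7](\Cl)[CH:4]=[CH2:8].O=[S:9]=O`: C3-S9 and C8-S9 are the bonds to sulfur that are lost, and C3-C7, C4-C8 and C7-C4 are the carbon-carbon bonds that are rewritten.

The step drawn here, read from left to right, is a cheletropic loss of sulfur dioxide from a 3-sulfolene to a diene.

The reactant is a five-membered ring of four carbons and one sulfur, closed in the order C3, C7, C4, C8, S9. The four carbons form a chain from C3 to C8, and S9 bridges its two ends. S9 carries two doubly bonded oxygens, so the ring holds a sulfone group. C3 carries one hydrogen and a methyl group, and it is a stereocentre as drawn. C7 carries the chlorine and no hydrogen. C4 carries one hydrogen, and C8 is a methylene carbon. The one carbon-carbon double bond of the ring lies between C7 and C4.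

C3-S9 breaks and C8-S9 breaks, and S9 leaves with both its oxygens as sulfur dioxide, a separate molecule. C3-C7 rises to a double bond, C4-C8 rises to a double bond, and C7-C4 drops to a single bond. The step joins no atoms that were unbonded in the reactant. In the open-chain diene, C3 bears the methyl group and one hydrogen and is no longer a stereocentre, and C8 is a methylene end. The diene is drawn with the methyl group on C3 and the chlorine on C7 on the same side of the C3-C7 double bond.

B3LYP-D3(BJ)/def2-SVP for energies, geometries and harmonic frequencies alike, an ideal gas at 298.15 K and 1 atm; in this class one molecule passes through the saddle point, and barriers count from the reactant at its lowest located minimum. The Gibbs free energy of activation is the electronic barrier plus the changes in zero-point energy and thermal enthalpy, plus the entropy term, which is minus the temperature times the change in entropy. The barrier goes from 19.2 kcal/mol in electronic energy to 16.5 kcal/mol in free energy: by -2.7 kcal/mol. One molecule keeps its translation and nearly all its rotation: the entropy term alone comes to -1.0 kcal/mol. 488 reactions of the class are counted: their median correction is -2.6 kcal/mol, and four of five run from -3.3 kcal/mol to -1.8 kcal/mol; here it lies inside that range. Among these reactions a correction of -2.6 kcal/mol brought the electronic barrier to the one in free energy, within a margin of 0.8 kcal/mol, in at least four cases in five. Here: 19.2 kcal/mol less 2.6 kcal/mol leaves 16.6 kcal/mol, against 16.5 kcal/mol computed: 0.1 kcal/mol apart, inside the margin. On the same geometries the more reliable ωB97M-V/def2-TZVP gives this step an electronic barrier of 32.7 kcal/mol.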